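`FC(F)(F)/[CH:1]=[CH:7]/[CH:4]=[CH2:3].O=C1OC(=O)[CH:5]=[CH:8]1>>O=C1OC(=O)[C@@H:5]2[C@@H:1](C(F)(F)F)[CH:7]=[CH:4][CH2:3][C@H:8]12`

`C/[CH:1]=[CH:7]/[CH:4]=[CH2:3].O=C1OC(=O)[CH:5]=[CH:8]1>>C[C@H:1]1[CH:7]=[CH:4][CH2:3][C@@H:8]2C(=O)OC(=O)[C@H:5]12`

Each of the two reactions drawn here, read from left to right, is a Diels-Alder reaction.

The single change between the two drawings is the group on C1: a trifluoromethyl group in the trifluoromethyl member, a methyl group in the methyl member. Every other atom of the reactants is the same in both. Each diene is an open chain of four carbons, in the order C3, C4, C7, C1, with double bonds C3-C4 and C7-C1. C3 is a bare methylene end. The partner in both reactions is maleic anhydride, a five-membered ring made of two carbonyl carbons, a ring oxygen, and C5 and C8, which share a double bond.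

Two bonds form in both reactions: C3-C8 and C1-C5. No bond breaks outright. As drawn, C3-C4 drops to a single bond, C7-C1 drops to a single bond, C8-C5 drops to a single bond, and C4-C7 rises to a double bond. The changed group stands on an atom that gains a bond: C1, the diene end that joins C5. The reacting atoms form a ring of six atoms at each transition state, and both transition states are exo.

Each product holds a six-membered carbon ring, C1, C7, C4, C3, C8, C5, with its one double bond between C4 and C7. That ring is fused along C5-C8 to the anhydride ring. The group stays on C1, a ring carbon bonded to C5 and C7.

A barrier means, for both members, the height above the separated molecules; the energies at both levels rest on the geometries optimised at B3LYP-D3(BJ)/def2-SVP; two barriers that lie 1.0 kcal/mol or less apart count as too close to call; all barriers here are electronic energies in the gas phase.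

At M06-2X/def2-TZVP the barrier is 18.2 kcal/mol for the trifluoromethyl member and 12.1 kcal/mol for the methyl member: the methyl member has the lower one, by 6.1 kcal/mol.

The barriers at ωB97M-V/def2-TZVP are 18.8 kcal/mol for the trifluoromethyl member and 13.1 kcal/mol for the methyl member; between the two lies a gap of 5.7 kcal/mol, the methyl member being the lower.

From M06-2X/def2-TZVP to ωB97M-V/def2-TZVP the trifluoromethyl member's barrier moves by +0.6 kcal/mol and the methyl member's by +1.0 kcal/mol; the gap between the two, counted as the methyl member's barrier less the trifluoromethyl member's, changes from -6.1 kcal/mol to -5.7 kcal/mol, by 0.4 kcal/mol.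

Across 3,577 counted pairs of 3,821 reactions in this class, the same change of level moves a barrier by 0.8 kcal/mol in the median and a pair's gap by 0.2 kcal/mol, sizes without sign; eight of ten gaps move by 0.3 kcal/mol or less; the order that is called at M06-2X/def2-TZVP, in 1,957 pairs, stands at ωB97M-V/def2-TZVP in 1,832, is turned round in none and is too close to call in 125; this pair is among those counted.

As for a further pair of this class, the estimate of the gap at ωB97M-V/def2-TZVP is the gap at M06-2X/def2-TZVP, to within 0.3 kcal/mol in eight cases of ten; against a gap's 0.2 kcal/mol, a barrier's own median move is 0.8 kcal/mol: twice as much or more; what is counted is how the change of level carries through a pair, not the error of either level.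

Here the gap moves by 0.4 kcal/mol and so lies beyond the 0.3 kcal/mol that eight of ten keep; and the order stands: the lower barrier is the methyl member's at M06-2X/def2-TZVP and at ωB97M-V/def2-TZVP.

How often such an estimate holds was counted on some computed cases of the class; for further cases it may hold less often.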